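`[N-:2]=[N+:4]=[O:9].CCC[C:6]#[C:7]C`

The ring in which the bonds change has five atoms: O9, N4 and N2 of one reactant, C6 and C7 of the other. As drawn, the reaction is `[N-:2]=[N+:4]=[O:9].CCC[C:6]#[C:7]C>>CCC[c:6]1[o:9][n:4][n:2][c:7]1C`. As drawn, from left to right, this step is a 1,3-dipolar cycloaddition of nitrous oxide to an alkyne. In `[N-:2]=[N+:4]=[O:9]` the three atoms form an open chain with N4 in the middle, N2 at one end and O9 at the other. N2 carries a formal negative charge, N4 a formal positive charge, and O9 is formally neutral. In `CCC[C:6]#[C:7]C` C6 and C7 share the triple bond; a propyl group stands on C6 and a methyl group on C7. Two bonds form, O9-C6 and N2-C7. Each joins an end of the chain to an end of the triple bond, so a ring closes. In `CCC[c:6]1[o:9][n:4][n:2][c:7]1C` that ring runs from C6 through O9, N4, N2 and C7 back to C6, with the propyl group on C6 and the methyl group on C7. C6 and C7 remain neighbours in the ring, and so do N2 and N4, and N4 and O9. O9-N4 drops to a single bond in the drawn ring, and C6-C7 drops from a triple to a double bond. Neither reactant holds a ring, whereas the product holds one of five atoms, three from the chain and two from the triple bond.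

Unless the sentence names something else, read every energy as electronic energy at B3LYP-D3(BJ)/def2-SVP in the gas phase and every barrier as measured from the complex of the two partners. Throughout, charges are IAO charges and bond orders are Wiberg bond orders in the IAO basis. The atoms to look at along the path are O9 with C6 and N2 with C7: the point at 25% of the stretch of the path in which the bonds change has an electronic energy at B3LYP-D3(BJ)/def2-SVP in the gas phase of 27.8 kcal/mol above the complex of the two partners, with 2.23 Å for O9-C6 (bond order 0.20), 2.12 Å for N2-C7 (0.28). Where does the transition state lie? 32% of the stretch of the path in which the bonds change lies before the transition state. How far have the two forming bonds changed there? The two forming bonds have made 26% of their change in bond order at the transition state, on average: by that measure (under 40% early, over 60% late) it is early; where it lies on the way, in per cent of the stretch, is another measure. How high is the transition state? The calculation gives a barrier of 28.3 kcal/mol in electronic energy above the complex of the two partners at B3LYP-D3(BJ)/def2-SVP in the gas phase. Beside it stands a barrier of 32.2 kcal/mol in electronic energy above the complex of the two partners at ωB97M-V/def2-TZVP//B3LYP-D3(BJ)/def2-SVP in the gas phase. Along the path the bonds change in one stage. The same two bonds, O9-C6 and N2-C7, come next into view: the point at 51% of the stretch of the path in which the bonds change has an electronic energy at B3LYP-D3(BJ)/def2-SVP in the gas phase of 22.1 kcal/mol above the complex of the two partners, with 1.99 Å for O9-C6 (bond order 0.48), 1.81 Å for N2-C7 (0.66). From the point at 51% of that stretch the energy has 62.0 kcal/mol yet to fall to the minimum at the product end of the path. The step as drawn has a -39.9 kcal/mol reaction energy in electronic energy between the minima at the two ends of the path at B3LYP-D3(BJ)/def2-SVP in the gas phase.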